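The step as drawn, `C[C:5]([O:3][C@@H:8](C1CC1)[CH:9]=[CH2:4])=[NH:6]>>C[C:5](=[O:3])[NH:6][CH2:4]/[CH:9]=[CH:8]\C1CC1`, has a cyclopropyl group on C8, the carbon that bears O3 and C9. A methyl group stands on C5, between O3 and N6, and N6 carries one hydrogen. C4 is a bare methylene end.

As drawn, from left to right, this step is a [3,3]-sigmatropic rearrangement of an allylic imidate to an amide (the Overman type).

Reading across the arrow, N6-C4 forms and O3-C8 breaks. C5-O3 rises to a double bond and C8-C9 rises to a double bond, while N6-C5 drops to a single bond and C9-C4 drops to a single bond. In the calculation, the reacting atoms form a ring of six atoms at the saddle point, in a chair.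

The forecaster reasoned that O3-C8 would need to be well stretched before N6-C4 was established. It reasoned that the methyl group on C5 would do nothing to polarize the N6-C5 double bond. The cyclopropyl group on C8 was thought to ease the climb somewhat by stabilizing partial positive character at C8. The unsubstituted C4 should offer nitrogen an open approach. The forecaster reasoned that the step would run clearly downhill because the amide arrangement should be much more stable than the imidate arrangement. It reasoned that the shift of the alkene from terminal to internal would add a small gain, and that the cis geometry would give a bit of it back.

Now for the energies: here the level is ωB97M-V/def2-TZVP//B3LYP-D3(BJ)/def2-SVP in the gas phase, energies are told in electronic energy and a barrier is measured from the reactant at its lowest located minimum, save where something else is named. The saddle point comes with a barrier of 41.3 kcal/mol in electronic energy above the reactant at its lowest located minimum at ωB97M-V/def2-TZVP//B3LYP-D3(BJ)/def2-SVP in the gas phase. On the height of the climb, the blind forecast of 29.0 kcal/mol for the barrier in electronic energy above the reactant at its lowest located minimum at ωB97M-V/def2-TZVP//B3LYP-D3(BJ)/def2-SVP in the gas phase lies 12.3 kcal/mol under the calculated value.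

The first correction to that bare figure gives a barrier of 39.9 kcal/mol in electronic energy with zero-point energy above the reactant at its lowest located minimum at ωB97M-V/def2-TZVP//B3LYP-D3(BJ)/def2-SVP in the gas phase. Next in line comes a barrier of 39.6 kcal/mol in enthalpy above the reactant at its lowest located minimum at ωB97M-V/def2-TZVP//B3LYP-D3(BJ)/def2-SVP in the gas phase.

The free energy of activation is the free energy of the saddle point minus that of the starting minimum, at a given temperature and standard state. Here the calculation arrives at a barrier of 40.6 kcal/mol in free energy (harmonic, 1 atm) above the reactant at its lowest located minimum at ωB97M-V/def2-TZVP//B3LYP-D3(BJ)/def2-SVP in the gas phase. A change of standard state gives a barrier of 40.6 kcal/mol in free energy (harmonic, 1 M) above the reactant at its lowest located minimum at ωB97M-V/def2-TZVP//B3LYP-D3(BJ)/def2-SVP in the gas phase. The treatment of the low modes then brings us to a barrier of 40.4 kcal/mol in free energy (low modes after Grimme, 1 atm) above the reactant at its lowest located minimum at ωB97M-V/def2-TZVP//B3LYP-D3(BJ)/def2-SVP in the gas phase. With both changes in place, the figure is a barrier of 40.4 kcal/mol in free energy (low modes after Grimme, 1 M) above the reactant at its lowest located minimum at ωB97M-V/def2-TZVP//B3LYP-D3(BJ)/def2-SVP in the gas phase.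

The count can also start somewhere else. The path has its own starting point, and from there the climb comes out as a barrier of 38.8 kcal/mol in electronic energy above the minimum at the reactant end of the path at ωB97M-V/def2-TZVP//B3LYP-D3(BJ)/def2-SVP in the gas phase.

That leaves where the step leads. The path shows a -22.4 kcal/mol reaction energy in electronic energy between the minima at the two ends of the path at B3LYP-D3(BJ)/def2-SVP in the gas phase. The better-basis energies give a -18.6 kcal/mol reaction energy in electronic energy between the minima at the two ends of the path at ωB97M-V/def2-TZVP//B3LYP-D3(BJ)/def2-SVP in the gas phase. The step delivers a -16.2 kcal/mol reaction energy in electronic energy between the reactant and the product, each at its lowest located minimum at ωB97M-V/def2-TZVP//B3LYP-D3(BJ)/def2-SVP in the gas phase. The blind forecast of -18.0 kcal/mol for the reaction energy in electronic energy between the reactant and the product, each at its lowest located minimum at ωB97M-V/def2-TZVP//B3LYP-D3(BJ)/def2-SVP in the gas phase lies 1.8 kcal/mol under the calculated value and counts as a hit.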